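Look at what sits on the reacting atoms here: `[H]/N=[C:5](/N)[O:2]/[C:1](=N\[H])[NH2:3]>>N=[C:1]=[O:2].N=[C:5](N)[NH2:3]`. You have one molecule in which the oxygen O2 bridges two carbons, C1 and C5, and each of these carbons also bears an imino group and an amino group. What changes in this step is this: a carbon-nitrogen bond forms, a carbon-nitrogen bond breaks, a carbon-oxygen bond breaks and a carbon-oxygen single bond becomes a double bond; the class of this step holds steps that start from one molecule, taken from two public data sets and computed anew, that share one pattern of such changes with it. The class takes in which changing bonds share an atom and leaves out all else in a structure; in size the members go up to 10 non-hydrogen atoms. Which nitrogen takes part? It is N3, the amino nitrogen on C1, with its two hydrogens. The C1-N3 bond breaks and the C5-N3 bond forms, carrying the amino group across from C1 to C5. What does C5 give up in exchange? The C5-O2 bond breaks, and O2 is left on C1, where C1-O2 rises to a double bond. At the saddle point these reacting atoms, C1, O2, C5 and N3, form a ring of four atoms. And what do you hold at the end? You hold two separate molecules. One is isocyanic acid, `N=[C:1]=[O:2]`, in which C1 bears its imino nitrogen and O2, both doubly bonded. The other is guanidine, `N=[C:5](N)[NH2:3]`, in which C5 bears three nitrogens: its imino nitrogen, its own amino group and the newly arrived N3. The geometries come from B3LYP-D3(BJ)/def2-SVP; the barriers, electronic energies in the gas phase, count from the minimum at the reactant end of the path. This step's barrier reads 45.4 kcal/mol at B3LYP/def2-SVP and 44.8 kcal/mol at B3LYP-D3(BJ)/def2-SVP, a move by -0.6 kcal/mol. The class's own record, 128 steps computed alike: a median move of -0.9 kcal/mol, eight of ten from -2.0 kcal/mol to -0.4 kcal/mol: this step lies inside that span. Here the allowance outweighs the class's median move, -0.9 kcal/mol; take the barrier at B3LYP/def2-SVP of a next step computed alike and add the median of its class; the barrier at B3LYP-D3(BJ)/def2-SVP should lie within 1.1 kcal/mol of that: the sum lay that near in eight of ten or more of the steps counted. With nothing added this step's barriers at B3LYP/def2-SVP and at B3LYP-D3(BJ)/def2-SVP lie 0.6 kcal/mol apart; adding the median gives 44.5 kcal/mol and leaves 0.3 kcal/mol: within the allowance. This step belongs to the 128 steps counted.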